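In `O=[C:1]=[C:5](F)F.FC(F)[C:7]#[CH:2]>>O=[C:1]1[C:5](F)(F)[CH:2]=[C:7]1C(F)F`, C5 carries two fluorine atoms and stands next to C1, which bears the oxygen, while C7 carries the difluoromethyl group and C2 a hydrogen atom. As drawn, from left to right, this step is a [2+2] cycloaddition of a ketene with an alkyne to a cyclobutenone. Two bonds must form, C5-C2 and C1-C7. C5-C1, drawn double in `O=[C:1]=[C:5](F)F`, drops to a single bond, and C7-C2, drawn triple in `[CH:2]#[C:7]C(F)F`, drops to a double bond. The product `O=[C:1]1[C:7](C(F)F)=[CH:2][C:5]1(F)F` has a four-membered ring, with the oxygen still on C1, the two fluorine atoms still on C5, the difluoromethyl group on C7 and the hydrogen atom on C2.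

The saddle point of this step and the minima on both sides were optimised at B3LYP-D3(BJ)/def2-SVP in gas phase; every other level here is a single point on those geometries. How high is the barrier at that level, how far does the number differ at the other levels, and what does the reaction energy come to at each? Here the level is B3LYP-D3(BJ)/def2-SVP in the gas phase, energies are told in electronic energy and a barrier is measured from the separated molecules, save where something else is named.

The shifts come before the barriers. Begin with the level that shares its functional with the level of the geometries: in the calculation, from B3LYP-D3(BJ)/def2-SVP to B3LYP/6-31G(d)//B3LYP-D3(BJ)/def2-SVP the barrier, counted from the separated molecules, rises by 3.0 kcal/mol (this shift includes the effect of dropping the dispersion correction); both barriers are in electronic energy in the gas phase. Next stands a level with the same basis set and another functional: from B3LYP-D3(BJ)/def2-SVP to PBE0-D3(BJ)/def2-SVP//B3LYP-D3(BJ)/def2-SVP the barrier, counted from the separated molecules, falls by 1.6 kcal/mol; both barriers are in electronic energy in the gas phase. The remaining level has both another functional and another basis set: from B3LYP-D3(BJ)/def2-SVP to M06-2X/def2-TZVP//B3LYP-D3(BJ)/def2-SVP the barrier, counted from the separated molecules, rises by 5.0 kcal/mol; both barriers are in electronic energy in the gas phase.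

Now the barriers themselves, in the same order. On the way from `O=C=C(F)F` and `C#CC(F)F` to the saddle point, the calculation finds a 5.6 kcal/mol barrier in electronic energy above the separated molecules at B3LYP-D3(BJ)/def2-SVP in the gas phase. The first single point yields an 8.6 kcal/mol barrier in electronic energy above the separated molecules at B3LYP/6-31G(d)//B3LYP-D3(BJ)/def2-SVP in the gas phase. The second brings a 4.0 kcal/mol barrier in electronic energy above the separated molecules at PBE0-D3(BJ)/def2-SVP//B3LYP-D3(BJ)/def2-SVP in the gas phase. The third gives a 10.6 kcal/mol barrier in electronic energy above the separated molecules at M06-2X/def2-TZVP//B3LYP-D3(BJ)/def2-SVP in the gas phase.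

Now the two ends of the step, taken through the levels once again. Between the two reactants and `O=C1C(C(F)F)=CC1(F)F`, the computed value is a reaction energy of -73.5 kcal/mol in electronic energy between the separate, relaxed molecules of the two sides at B3LYP-D3(BJ)/def2-SVP in the gas phase. The first single point yields a reaction energy of -71.7 kcal/mol in electronic energy between the separate, relaxed molecules of the two sides at B3LYP/6-31G(d)//B3LYP-D3(BJ)/def2-SVP in the gas phase. The second brings a reaction energy of -82.9 kcal/mol in electronic energy between the separate, relaxed molecules of the two sides at PBE0-D3(BJ)/def2-SVP//B3LYP-D3(BJ)/def2-SVP in the gas phase. The third gives a reaction energy of -69.7 kcal/mol in electronic energy between the separate, relaxed molecules of the two sides at M06-2X/def2-TZVP//B3LYP-D3(BJ)/def2-SVP in the gas phase.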